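`Cc1n[cH:8][cH:7][o:6]1`

A: Begin with the ring in which the bonds change. It has three atoms: C7, C8 and the hydrogen H7 that passes between them. The reactant is `Cc1n[cH:8][cH:7][o:6]1`, a ring of five atoms with a methyl group on the carbon that sits between the nitrogen and O6.

B: And where does H7 start?

A: On C7, the ring carbon bonded to O6. C8 is its neighbour, bonded to the nitrogen, and it carries a hydrogen of its own. In the product `CC1=N[CH2:8][C-:7]=[O+:6]1` the former H7 stands on C8.

B: Then the list of bonds reads how?

A: C7-H7 breaks. C8-H7 forms. As drawn, the double bond C8-C7 drops to a single bond, and C7-O6 rises to a double bond. C7 is left with a formal negative charge and O6 takes a formal positive one. C8 ends as a methylene carbon.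

B: The whole reaction in one line, please.

A: `Cc1n[cH:8][cH:7][o:6]1>>CC1=N[CH2:8][C-:7]=[O+:6]1`.

B: My questions, then. Where on the path does the transition state lie? How do the two bonds to H7 stand against each other there? How high is the climb? And what does the molecule look like at the product end?

A: Two conventions are needed for that. On the bonds, by bond order is meant the Wiberg bond order in the IAO basis, by charge the IAO charge. On the energies, the level is B3LYP-D3(BJ)/def2-SVP in the gas phase and the energies are given in electronic energy, unless something else is named; a barrier is counted from the minimum at the reactant end of the path.

B: Is there anything between the two ends, a second hump or a resting place?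

A: The calculation finds that the path has a single stage.

B: Then go straight to the top. I want to see H7 between its two carbons.

A: Look at both distances to H7 and at both bond orders: 51% into the stretch of the path in which the bonds change, the electronic energy at B3LYP-D3(BJ)/def2-SVP in the gas phase stands at 68.9 kcal/mol above the minimum at the reactant end of the path; C8-H7 is 1.27 Å long (bond order 0.51), C7-H7 is 1.39 Å long (0.38).

B: Is that point the saddle itself?

A: By the calculation, the transition state comes at 51% of the stretch of the path in which the bonds change. On its character, judged by how far the bond changes have come, the transition state is central.

B: And the two bonds to H7 against each other?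

A: The calculation gives one statement: at the transition state, C7-H7 and C8-H7 are about equally far along.

B: Can each bond be located on its own along the path?

A: Yes. For the bond that forms, C8-H7 is half changed at 46% of the stretch of the path in which the bonds change. For the bond that breaks, C7-H7 is half changed at 44% of that stretch.

B: Now the height of the climb.

A: For the shift of H7 the calculation gives a barrier of 68.9 kcal/mol in electronic energy above the minimum at the reactant end of the path at B3LYP-D3(BJ)/def2-SVP in the gas phase.

B: And with the second functional on the same geometries?

A: There the calculation gives a barrier of 64.2 kcal/mol in electronic energy above the minimum at the reactant end of the path at ωB97M-V/def2-TZVP//B3LYP-D3(BJ)/def2-SVP in the gas phase.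

B: That leaves the far side. What should I look at once H7 has crossed?

A: At the same two contacts again, the distance from H7 back to C7 and the bond from H7 to C8, and at where the energy stands at the close of the bond changes.

B: Go on.

A: Near the product end, 99% into the stretch of the path in which the bonds change, the electronic energy at B3LYP-D3(BJ)/def2-SVP in the gas phase stands at 59.5 kcal/mol above the minimum at the reactant end of the path; C8-H7 is 1.12 Å long (bond order 0.85), C7-H7 is 1.93 Å long (0.07).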